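`O=[C:8]1[N:4]=[C:5](O)O[CH2:6]1`

Student: If I swap the hydrogen on C5 for a hydroxy group, what does that do to the barrier of this ring contraction?

Let us begin with the drawings. The hydroxy member is `O=[C:8]1[N:4]=[C:5](O)O[CH2:6]1>>O=[C:8]=[N:4][C:5]1(O)O[CH2:6]1`, and the hydrogen member is `O=[C:8]1[N:4]=[CH:5]O[CH2:6]1>>O=[C:8]=[N:4][CH:5]1O[CH2:6]1`. Each reactant is a five-membered ring that holds a carbonyl carbon C8, the nitrogen N4, the carbon C5, a ring oxygen and the methylene carbon C6. In the product C6-C5 is a new bond, and C6-C8 is lost. C5, C6 and the oxygen now make a three-membered ring, and C8 and N4 hang outside it as an isocyanate group. The group that varies sits on C5 itself, an atom that receives a bond.

What would one say from the structures alone? A forecaster reasoned that C5 is the electron-poor partner which the migrating carbon attacks. It reasoned that a hydroxy group would feed lone-pair density into C5, that this would stabilise the reactant, and that it would blunt the character the attack needs. The forecaster expected the hydroxy carbon to become uncomfortable as it turns tetrahedral between two oxygens, nitrogen and C6. The forecaster therefore expected the hydrogen member to have the lower barrier, and it expected a clear gap.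

A word on conventions comes next: barriers are counted from the reactant as the data set optimised it on its own; unless something else is named they are given in electronic energy, in the gas phase, at B3LYP-D3/TZVP. The energies are the RGD1 data set's own, at B3LYP-D3/TZVP; the set assigned each saddle point to its reaction with a trained classifier and reports no path followed from any of them at a DFT level; bond orders and charges are ours, at B3LYP-D3(BJ)/def2-SVP on the data set's geometries. On the ranking of the two members, the blind forecast that the hydrogen member would have the lower barrier does not hold: the barrier in electronic energy at B3LYP-D3/TZVP in the gas phase (above the reactant as the data set optimised it on its own) for the hydrogen member, 82.0 kcal/mol, is higher than that for the hydroxy member, 74.4 kcal/mol. As for the size of the difference, the blind forecast of 4.0 kcal/mol for the gap by which the hydrogen member would lie below the other, both barriers taken in electronic energy at B3LYP-D3/TZVP in the gas phase (above the reactant as the data set optimised it on its own), came out 11.6 kcal/mol too large. Said directly from one member to the other, the barrier in electronic energy at B3LYP-D3/TZVP in the gas phase (above the reactant as the data set optimised it on its own) of the hydroxy member lies 7.6 kcal/mol below that of the hydrogen member.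

Now look at each saddle point, where the reacting atoms form a ring of four atoms. The changed group stands on C5. The bond to ask about is C6-C5: C6-C5 at the transition state of the hydrogen member, 1.88 Å, is longer than that bond at the transition state of the hydroxy member, 1.84 Å. Its counterpart within the hydroxy member is C6-C8, and here C6-C5 at the transition state of the hydroxy member, 1.84 Å, is shorter than C6-C8, 2.16 Å. For the hydrogen member, C6-C5 at the transition state of the hydrogen member, 1.88 Å, is shorter than C6-C8, 2.13 Å.

Lengths are one measure and bond orders another; by bond order is meant the Wiberg bond order in the IAO basis, at B3LYP-D3(BJ)/def2-SVP on the data set's geometries. In the hydroxy case, at the transition state of the hydroxy member, C6-C5 is less advanced than C6-C8. Across the pair, the mean share of their change in bond order that the two forming and breaking bonds have made at the transition state of the hydrogen member, 56%, and that at the transition state of the hydroxy member, 56%, are about the same, and the transition state is central in both members. How evenly do the bonds change? The calculation finds a synchronicity of 0.75 at the transition state of the hydroxy member and a synchronicity of 0.80 at the transition state of the hydrogen member.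

There remains the energy of the step as a whole: the reaction energy in electronic energy at B3LYP-D3/TZVP in the gas phase (between the molecules of the two sides, each as the data set optimised it on its own) for the hydrogen member, 18.9 kcal/mol, is lower than that for the hydroxy member, 28.3 kcal/mol.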